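`[CH:8]#[N+:1][NH-:2].c1cc([C:5]#[CH:6])ccn1>>c1cc(-[c:5]2[nH:2][n:1][cH:8][cH:6]2)ccn1`

`[CH:8]#[N+:1][NH-:2].c1coc([C:5]#[CH:6])n1>>c1coc(-[c:5]2[nH:2][n:1][cH:8][cH:6]2)n1`

The pair shown is made of two reactions of a single class: from left to right as drawn, a 1,3-dipolar cycloaddition of a nitrile imine to an alkyne each time.

Same in both reactions: the nitrile imine on the left-hand side, with C8 carrying one hydrogen and triple-bonded to N1, N1 bonded to N2, and N2 carrying one hydrogen. Formal plus charge on N1, formal minus on N2. Beside it stands a terminal alkyne, C5 triple-bonded to C6, with the hydrogen on C6. The right-hand side of each reaction is one molecule with no formal charges, built on a ring of five atoms running C5, N2, N1, C8, C6 and back to C5. Two bonds form, the same two in the 4-pyridyl member and the oxazol-2-yl member: C8-C6 and N2-C5. No pair of bonded atoms comes apart. What is gone is the triple bonding in C8-N1 and C6-C5, both now bonds of the new ring. The one changed group stands on C5. In the 4-pyridyl member it is a six-membered ring, its nitrogen opposite the carbon joined to C5. In the oxazol-2-yl member it is a five-membered ring, joined through the carbon between its oxygen and its nitrogen. On both sides, then, the group stands directly on an atom whose bonds change: the alkyne carbon C5 on the left-hand side, the ring carbon C5 bonded to N2 and C6 on the right-hand side.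

Reactants and products keep the structures optimised at B3LYP-D3(BJ)/def2-SVP, at whichever level their energy is computed; lower means further towards the negative; at 1.0 kcal/mol or less apart, two reaction energies are too close to call; right-hand side less left-hand side, taken between the separate, relaxed molecules of the two sides: that is either member's reaction energy; the reaction energies compared are electronic ones, for the gas phase.

For the reaction energy at B3LYP/def2-SVP the calculation returns -105.7 kcal/mol for the 4-pyridyl member and -111.5 kcal/mol for the oxazol-2-yl member; the difference comes to 5.8 kcal/mol, and the lower value belongs to the oxazol-2-yl member.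

Taken at B3LYP-D3(BJ)/def2-SVP, the reaction energy is -111.0 kcal/mol in the 4-pyridyl member's case and -116.2 kcal/mol in the oxazol-2-yl member's: a difference of 5.2 kcal/mol, and the oxazol-2-yl member lies lower.

On paper, the oxazol-2-yl member's reaction forwards and the 4-pyridyl member's backwards add up to an exchange, whose energy is the oxazol-2-yl member's reaction energy less the 4-pyridyl member's.

As the level changes, the 4-pyridyl member's reaction energy shifts by -5.3 kcal/mol, the oxazol-2-yl member's by -4.7 kcal/mol; the difference between the two changes by 0.6 kcal/mol, from -5.8 kcal/mol to -5.2 kcal/mol.

For 114 pairs from 136 reactions of the class, the median sizes are 7.9 kcal/mol for the shift of a reaction energy and 0.5 kcal/mol for the change of a difference; in eight pairs out of ten the change stays at 1.4 kcal/mol or less; for the 94 pairs that can be ranked at B3LYP/def2-SVP, the ranking at B3LYP-D3(BJ)/def2-SVP is the same in 85, reversed in none and too close to call in 9; this pair was itself counted.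

Looking ahead to the next pair of this class, the difference at B3LYP-D3(BJ)/def2-SVP can be put equal to the one at B3LYP/def2-SVP, a rule that is off by 1.4 kcal/mol or less eight times out of ten; in 85 of the 94 ranked pairs the lower member stays the same; single reaction energies are shifted at least twice as much, 7.9 kcal/mol against 0.5 kcal/mol in the median; the accuracy of either level is not what these counts test.

The rule, applied to this pair, misses by 0.6 kcal/mol, within the 1.4 kcal/mol allowed; the oxazol-2-yl member stays the lower member, at B3LYP/def2-SVP and at B3LYP-D3(BJ)/def2-SVP.

How often such an estimate holds was counted on some computed cases of the class; for further cases it may hold less often.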